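`C=C/[CH:7]=[N+:2](/C)[O-:8].CCO[C:1]#[CH:6]`

A vinyl group sits on C7 and a methyl group on N2 of the nitrone `C=C/[CH:7]=[N+:2](/C)[O-:8]`, and an ethoxy group sits on C1 of the alkyne `CCO[C:1]#[CH:6]`; the product side shows the single molecule `C=C[C@@H:7]1[N:2](C)[O:8][C:1](OCC)=[CH:6]1`. The step drawn here, read from left to right, is a 1,3-dipolar cycloaddition of a nitrone to an alkyne. In the nitrone, C7 carries one hydrogen and is joined to N2 by a double bond; N2 bears a formal positive charge, and O8, bonded to N2 alone, bears a formal negative charge. In the alkyne, C1 and C6 share a triple bond, and C6 carries one hydrogen. Two bonds are new on the product side: C7-C6 forms between the two carbons that carry a hydrogen, and O8-C1 forms between the nitrone oxygen and the alkyne carbon that bears the ethoxy group. No pair of bonded atoms is parted entirely. C7-N2 drops to a single bond, and C6-C1 drops to a double bond. The product contains a five-membered ring of C7, N2, O8, C1 and C6, and no atom in it bears a formal charge. C7 now holds four different substituents, namely its hydrogen, the vinyl group, N2 and C6, and it is a stereocentre, drawn with one configuration. One set of geometries, optimised at B3LYP-D3(BJ)/def2-SVP, serves both levels; the energies are electronic, in the gas phase; reaction energies are differences between the separate, relaxed molecules of the two sides. For this step the calculation gives a reaction energy of -52.8 kcal/mol at M06-2X/def2-TZVP and of -56.9 kcal/mol at ωB97M-V/def2-TZVP: the reaction energy shifts by -4.1 kcal/mol. In this class, with 416 steps counted, the median shift is -2.8 kcal/mol and eight of ten fall between -3.7 kcal/mol and -1.9 kcal/mol; this step is among those counted and lies under that span. With a further step of this class in hand, the class's rule gives that step's reaction energy at ωB97M-V/def2-TZVP as the one at M06-2X/def2-TZVP less 2.8 kcal/mol, with a margin of 0.9 kcal/mol, that span's farthest reach from its median; that margin is on the change of level alone. On this step: -52.8 kcal/mol less 2.8 kcal/mol gives -55.6 kcal/mol, against -56.9 kcal/mol at ωB97M-V/def2-TZVP; the difference, 1.3 kcal/mol, is outside the margin.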